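Student: In `C=C(/C=C\C)CC(C)C`, how does the hydrogen get from one end of the diene to the other, and what does it cost?

Start with what is drawn, using the labelled form `CC(C)C[C:2](=[CH2:5])/[CH:4]=[CH:6]\[CH3:8]`. C2 carries an isobutyl group and the methylene end C5. C2 is joined to C4, C4 to C6, and C6 bears the methyl carbon C8, on which H8 sits. The double bond between C4 and C6 is drawn cis, which puts C8 on the same side of it as C2. In the product `CC(C)C/[C:2]([CH3:5])=[CH:4]/[CH:6]=[CH2:8]` the hydrogen stands on C5. So H8-C8 breaks and H8-C5 forms. C2-C5 drops to a single bond and C6-C4 drops to a single bond, while C4-C2 rises to a double bond and C8-C6 rises to a double bond.

A forecaster who saw only these structures was asked what to expect. The forecaster reasoned that the hydrogen would pass from C8 to C5 while the pi electrons reorganise around it. It reasoned that the isobutyl group is a plain alkyl group, so no ionic or radical character should arise. The path should therefore run in a single smooth stage over one saddle. The forecaster argued that the bond given up and the bond made both join hydrogen to a terminal carbon of the same kind of pi system, so that the two should advance side by side. The forecaster judged the reaction to be close to thermoneutral, and the transition state should then be central. The barrier was expected to reflect the stretching of a carbon-hydrogen bond, and the forecaster thought that the alkyl group on C2 would change it only marginally.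

Now walk along the path. Two conventions come before any number: by bond order is meant the Wiberg bond order in the IAO basis, by charge the IAO charge; and energies are given in electronic energy at B3LYP-D3(BJ)/def2-SVP in the gas phase, unless something else is named, and a barrier is counted from the minimum at the reactant end of the path.

Look at the hydrogen on the reactant side and ask how it stands toward its two carbons: at 26% of the stretch of the path in which the bonds change the electronic energy at B3LYP-D3(BJ)/def2-SVP in the gas phase is 21.9 kcal/mol above the minimum at the reactant end of the path, with H8-C5 at 1.78 Å (bond order 0.13), H8-C8 at 1.15 Å (0.81).

Where is the top of the path? In the calculation, the transition state comes at 49% of the stretch of the path in which the bonds change. The height there comes out as a barrier of 31.6 kcal/mol in electronic energy above the minimum at the reactant end of the path at B3LYP-D3(BJ)/def2-SVP in the gas phase. On the same geometry, the second method yields a barrier of 35.7 kcal/mol in electronic energy above the minimum at the reactant end of the path at ωB97M-V/def2-TZVP//B3LYP-D3(BJ)/def2-SVP in the gas phase. The blind forecast of 35.0 kcal/mol for the barrier in electronic energy above the minimum at the reactant end of the path at B3LYP-D3(BJ)/def2-SVP in the gas phase lies 3.4 kcal/mol over the calculated value. As to where the saddle lies, the blind forecast that the transition state would be central holds: judged by how far the bond changes have come, the transition state is central.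

What about the sequence of the two bonds to hydrogen? The forecast that the two bonds would change together along the path holds: along the path H8-C8 and H8-C5 change together.

Next, look at the hydrogen once more close to the product end of the stretch, with the same two distances in view: at 96% of the stretch of the path in which the bonds change the electronic energy at B3LYP-D3(BJ)/def2-SVP in the gas phase is 12.4 kcal/mol above the minimum at the reactant end of the path, with H8-C5 at 1.11 Å (bond order 0.89), H8-C8 at 2.02 Å (0.05).

On the shape of the whole route, the blind forecast that the path would run in one stage holds: along the path the bonds change in one stage.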